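`C[S:5]Cc1ccoc1.C[CH:1](C)[Cl:8]`

Look first at what hangs on the two reacting centres. The sulfur S5 carries a methyl group on one side and a methylene group on the other. That methylene leads to a furan, a ring of five atoms with one oxygen, and it is attached at a ring carbon that is not next to the oxygen. The carbon C1 carries two methyl groups, one hydrogen and the chlorine Cl8, so it is a secondary carbon. The step as drawn is `C[S:5]Cc1ccoc1.C[CH:1](C)[Cl:8]>>C[S@@+:5](Cc1ccoc1)[CH:1](C)C.[Cl-:8]`. The step drawn here, read from left to right, is a bimolecular alkylation of a sulfide by an alkyl halide to a sulfonium salt. On the right of the arrow, S5-C1 forms and C1-Cl8 breaks. Two neutral molecules go in, and a sulfonium cation and a chloride anion come out.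

How hard should that be? One would expect the two methyl groups on C1 to raise the barrier somewhat above that of a simple methyl chloride. The forecaster reasoned that the furanylmethyl arm would make S5 slightly less nucleophilic than the sulfur of a plain dialkyl sulfide. It expected a barrier in the range of secondary chlorides with neutral sulfur attackers. The forecaster reasoned that the ion pair would lie above the neutral reactants even when solvated. The forecaster concluded that the step would cost energy overall.

For the numbers that come next, the level is ωB97M-V/def2-TZVP//B3LYP-D3(BJ)/ma-def2-SVP (with p functions on hydrogen) in a conductor-like polarizable continuum model of acetonitrile and the energies are given in electronic energy, unless something else is named; a barrier is counted from the separated molecules; the geometries were optimised in that medium too. In the calculation, the saddle point sits at a barrier of 23.0 kcal/mol in electronic energy above the separated molecules at ωB97M-V/def2-TZVP//B3LYP-D3(BJ)/ma-def2-SVP (with p functions on hydrogen) in a conductor-like polarizable continuum model of acetonitrile. The blind forecast of 29.0 kcal/mol for the barrier in electronic energy above the separated molecules at ωB97M-V/def2-TZVP//B3LYP-D3(BJ)/ma-def2-SVP (with p functions on hydrogen) in a conductor-like polarizable continuum model of acetonitrile was 6.0 kcal/mol too high.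

That figure leaves out the motion of the atoms. Zero-point energy is the vibrational energy that a molecule keeps even in its lowest state. Putting it in brings a barrier of 22.6 kcal/mol in electronic energy with zero-point energy above the separated molecules at ωB97M-V/def2-TZVP//B3LYP-D3(BJ)/ma-def2-SVP (with p functions on hydrogen) in a conductor-like polarizable continuum model of acetonitrile. One rung on comes a barrier of 23.1 kcal/mol in enthalpy above the separated molecules at ωB97M-V/def2-TZVP//B3LYP-D3(BJ)/ma-def2-SVP (with p functions on hydrogen) in a conductor-like polarizable continuum model of acetonitrile. The next stop is the one a synthetic chemist plans with. The plain version gives a barrier of 33.6 kcal/mol in free energy (harmonic, 1 atm) above the separated molecules at ωB97M-V/def2-TZVP//B3LYP-D3(BJ)/ma-def2-SVP (with p functions on hydrogen) in a conductor-like polarizable continuum model of acetonitrile. Treating the low modes differently gives a barrier of 34.8 kcal/mol in free energy (low modes after Grimme, 1 atm) above the separated molecules at ωB97M-V/def2-TZVP//B3LYP-D3(BJ)/ma-def2-SVP (with p functions on hydrogen) in a conductor-like polarizable continuum model of acetonitrile. The standard state is the last thing to change. Switching it in the plain version gives a barrier of 31.7 kcal/mol in free energy (harmonic, 1 M) above the separated molecules at ωB97M-V/def2-TZVP//B3LYP-D3(BJ)/ma-def2-SVP (with p functions on hydrogen) in a conductor-like polarizable continuum model of acetonitrile. With both changes in place, the figure is a barrier of 32.9 kcal/mol in free energy (low modes after Grimme, 1 M) above the separated molecules at ωB97M-V/def2-TZVP//B3LYP-D3(BJ)/ma-def2-SVP (with p functions on hydrogen) in a conductor-like polarizable continuum model of acetonitrile.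

So far every count began at the separated molecules. The two partners can also meet and form a complex, and the count can begin there. Counted from the complex of the two partners the barrier in electronic energy at B3LYP-D3(BJ)/ma-def2-SVP (with p functions on hydrogen) in a conductor-like polarizable continuum model of acetonitrile is 5.5 kcal/mol higher than counted from the separated molecules. The depth of the complex is no sharp number here: in a double-zeta basis close partners borrow each other's basis functions, and that lowers both the complex and the transition state by a few kcal/mol against the separated molecules. The complex is the minimum at the reactant end of the path, a starting point of its own. From that minimum, the calculation has a barrier of 27.6 kcal/mol in electronic energy above the complex of the two partners at ωB97M-V/def2-TZVP//B3LYP-D3(BJ)/ma-def2-SVP (with p functions on hydrogen) in a conductor-like polarizable continuum model of acetonitrile. From the same minimum comes a barrier of 27.6 kcal/mol in free energy (harmonic, 1 atm) above the complex of the two partners at ωB97M-V/def2-TZVP//B3LYP-D3(BJ)/ma-def2-SVP (with p functions on hydrogen) in a conductor-like polarizable continuum model of acetonitrile.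

That leaves the question of where the step leads. The step has a reaction energy of 0.8 kcal/mol in electronic energy between the separate, relaxed molecules of the two sides at ωB97M-V/def2-TZVP//B3LYP-D3(BJ)/ma-def2-SVP (with p functions on hydrogen) in a conductor-like polarizable continuum model of acetonitrile. The blind forecast of 9.0 kcal/mol for the reaction energy in electronic energy between the separate, relaxed molecules of the two sides at ωB97M-V/def2-TZVP//B3LYP-D3(BJ)/ma-def2-SVP (with p functions on hydrogen) in a conductor-like polarizable continuum model of acetonitrile was 8.2 kcal/mol too high. The path has a reaction energy of -1.6 kcal/mol in electronic energy between the minima at the two ends of the path at ωB97M-V/def2-TZVP//B3LYP-D3(BJ)/ma-def2-SVP (with p functions on hydrogen) in a conductor-like polarizable continuum model of acetonitrile. The geometry calculation shows a reaction energy of -5.5 kcal/mol in electronic energy between the minima at the two ends of the path at B3LYP-D3(BJ)/ma-def2-SVP (with p functions on hydrogen) in a conductor-like polarizable continuum model of acetonitrile.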